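A: The forecaster could see the structures and which bonds change, along with the level and the medium. It could see no number from the calculation: neither a barrier, nor a length at the saddle point, nor the place of that saddle point on the path. The step as drawn is `C[C:4]1=[C:10](C(F)(F)F)[C@H:6]2[C:1](=O)[O:3][C@@H:2]1[C:8](C(F)(F)F)=[CH:9]2>>O=[C:1]=[O:3].C[c:4]1[cH:2][c:8](C(F)(F)F)[cH:9][cH:6][c:10]1C(F)(F)F`.

B: What kind of step is that?

A: As drawn, from left to right, this step is a retro-Diels-Alder loss of carbon dioxide from the bicyclic adduct of a 2-pyrone and an alkyne.

B: Read the drawing for me. What is joined to what in the reactant?

A: There are two bridgehead carbons, C2 and C6. C2 carries O3 and C6 carries C1, the carbonyl carbon, and O3 is joined to C1. The ester group thus spans the two bridgeheads. Two carbon routes link them as well, one through C4 and C10, the other through C8 and C9. The double bonds are drawn between C4 and C10 and between C8 and C9. A methyl group stands on C4, and trifluoromethyl groups stand on C10 and C8.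

B: And what has to happen to reach the products?

A: Two bonds break, C6-C1 and C2-O3. C1 leaves with O3 and its carbonyl oxygen as carbon dioxide, and O3-C1 rises to a double bond. The carbons C2, C4, C10, C6, C9 and C8 remain as the ring of an arene, with all three substituents where they were.

B: What did the forecaster make of that?

A: The forecaster reasoned that forming the arene and releasing carbon dioxide would make the step strongly downhill. From that it expected an early transition state. It expected both breaking bonds to be stretched only moderately beyond their starting lengths.

B: Did it tell the two lengths apart?

A: The forecaster expected C2-O3 to be the shorter of the two at the transition state since a carbon-oxygen bond would start shorter. C6-C1 would be the longer one.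

B: And the height of the barrier?

A: The forecaster judged the barrier from bridged rings of this kind, and it thought the early transition state would keep the value there.

B: Now the calculation. What does it locate?

A: It locates a saddle point with a single imaginary frequency of 622i cm-1, and the path has a single stage.

B: Take the carbon-carbon bond.

A: Along the path the calculation has C6-C1 measuring 1.55 Å at the reactant end of the path and C6-C1 measuring 1.79 Å at the transition state. The forecast of 2.22 Å for C6-C1 was 0.43 Å too long.

B: And the carbon-oxygen bond?

A: For that bond the optimised structures give C2-O3 measuring 1.45 Å at the reactant end of the path and C2-O3 measuring 1.91 Å at the transition state. The forecast of 2.08 Å for C2-O3 was 0.17 Å too long. The forecast that C2-O3 would be the shorter breaking bond at the transition state does not hold: it is the longer one.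

B: What does the motion at the saddle point look like?

A: Of the stretching of the two breaking bonds in the imaginary mode, C6-C1 makes up 51%.

B: Then how far have the bonds moved? Define your terms.

A: By bond order is meant the Wiberg bond order in the IAO basis, by charge the IAO charge, at B3LYP-D3(BJ)/def2-SVP. The bond order of C2-O3 at the transition state, 0.46, is smaller than that of C6-C1, 0.60. Around the ring the saddle point has a bond order of 1.64 for C9-C8 at the transition state and a bond order of 1.63 for C10-C4, and the departing fragment has a bond order of 1.41 for O3-C1. C6-C1 stands at 33% of its change in bond order, and C2-O3 stands at 50% of its change in bond order. The two breaking bonds have made 41% of their change in bond order on average. The blind forecast that the transition state would be early does not hold: the transition state is central.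

B: Now the energies. What is the convention?

A: Unless something else is named, an energy here is a free energy (harmonic, 1 atm) at ωB97M-V/def2-TZVP on geometries from B3LYP-D3(BJ)/def2-SVP in the gas phase, and a barrier is counted from the reactant at its lowest located minimum. The whole step carries a -56.9 kcal/mol reaction energy in free energy (harmonic, 1 atm) between the separate, relaxed molecules of the two sides at ωB97M-V/def2-TZVP//B3LYP-D3(BJ)/def2-SVP in the gas phase.

B: Does a continuum medium move the climb?

A: Going from the gas phase to the SMD (solvation model based on density) continuum model of acetonitrile at B3LYP-D3(BJ)/def2-SVP, in electronic energy, moves the barrier, counted from the reactant at its lowest located minimum, by 0.2 kcal/mol, which counts as about the same. For the other medium, going from the gas phase to the SMD (solvation model based on density) continuum model of toluene at B3LYP-D3(BJ)/def2-SVP, in electronic energy, moves the barrier, counted from the reactant at its lowest located minimum, by 0.1 kcal/mol, which counts as about the same.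

B: And how high is the saddle point across the levels?

A: The barrier in free energy (harmonic, 1 atm) above the reactant at its lowest located minimum in the gas phase, always with the saddle point and the minima on both sides as optimised at B3LYP-D3(BJ)/def2-SVP, comes to 15.6 kcal/mol at B3LYP-D3(BJ)/def2-SVP, 13.8 kcal/mol at B3LYP-D3(BJ)/def2-TZVP, 20.4 kcal/mol at M06-2X/def2-TZVP, 21.1 kcal/mol at ωB97X-D/def2-SVP and 20.3 kcal/mol at ωB97M-V/def2-TZVP. The blind forecast of 27.0 kcal/mol for the barrier in free energy (harmonic, 1 atm) above the reactant at its lowest located minimum at ωB97M-V/def2-TZVP//B3LYP-D3(BJ)/def2-SVP in the gas phase was 6.7 kcal/mol too high.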